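The first reaction is `[CH2:9]=[CH2:6].C[NH:11][C:2](=O)C#N>>C[NH:11][CH2:6][CH2:9][C:2](=O)C#N`, and the second reaction is `C[CH:5]([CH:12]=[O:3])[NH:1]O.C[OH:10]>>C[O:10][CH:5](C)[CH:12]([OH:3])[NH:1]O`. How do the barrier for ethene entering the carbon-nitrogen bond of a cyano amide and the barrier for methanol adding to an aldehyde that bears a hydroxylamino group stand to each other at the two ends of the series, in electronic energy and in free energy?

Take the first reaction. Ethene, `[CH2:9]=[CH2:6]`, offers two methylene carbons, C9 and C6, joined by a double bond. The other reactant, `C[NH:11][C:2](=O)C#N`, is an amide: N11 carries a methyl group and one hydrogen and is bonded to the carbonyl carbon C2, and C2 also carries the cyano group. In this step C9-C2 forms and C6-N11 forms, while N11-C2 breaks. C6-C9 drops to a single bond. The atoms C9, C6, N11 and C2 form a ring of four atoms at the transition state. The product is `C[NH:11][CH2:6][CH2:9][C:2](=O)C#N`. Read from its methyl end, the chain runs through N11 to C6, on to C9 and then to C2, which keeps its oxygen and the cyano group. C2 has three neighbours at the start and three at the end, with C9 standing where N11 stood. N11 likewise keeps its count of neighbours, with C6 in the place of C2. The two ethene carbons now stand between the nitrogen and the carbonyl carbon, which were directly bonded at the start. The hydrogens of this drawing sit on the ethene carbons, on the methyl group and on N11, and each stays on the atom that held it at the start.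

Turn to the second reaction. Its aldehyde, `C[CH:5]([CH:12]=[O:3])[NH:1]O`, has C12 as the carbonyl carbon, double-bonded to O3. C12 is bonded to C5, and C5 carries a methyl group, one hydrogen and N1, the nitrogen of the hydroxylamino group. Methanol, `C[OH:10]`, brings its hydroxyl group, O10 with H10. Here C5-O10 forms, O3-H10 forms and C12-N1 forms, while O10-H10 breaks and C5-N1 breaks. C12-O3 drops to a single bond. The reacting atoms form a ring of six atoms at the transition state. The product is `C[O:10][CH:5](C)[CH:12]([OH:3])[NH:1]O`. C5 now bears the methoxy group built on O10, with O10 standing where N1 stood. C12, a carbon with three neighbours at the start, has four at the end: C5, O3, N1 and its hydrogen. The aldehyde group is gone, and a new hydroxyl group stands in its place, made of O3 and H10. The hydrogens of this drawing sit on the two methyl groups, on C5, on C12, on N1, on the oxygen attached to N1 and on O10. H10 is the one among them that changes its partner, passing from O10 to O3.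

Side by side, the drawings share a motif. In each reaction a nitrogen leaves one carbon and ends on another, and in each a double bond of the starting material ends as a single bond. They part in what that double bond joins: two carbons in the first reaction, a carbon and an oxygen in the second. The carbonyl group of the first reaction is still a carbonyl group at the end, while that of the second reaction is consumed. The cyano group appears in the first reaction alone, and the nitrogen-oxygen bond in the second reaction alone, and both stand untouched. No drawn molecule in either reaction holds a ring, and every species is drawn neutral.

The pair is set up on the atoms at the changing bonds: in the second reaction a hydrogen is among the atoms whose bonds form or break, in the first reaction none is; both start from two molecules and end as one; the two are paired because their electronic barriers lie within 5.0 kcal/mol, their heavy atoms within three, they share no molecule and are not of one class.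

Each barrier is counted from the separated molecules; all stand at ωB97M-V/def2-TZVP on geometries from B3LYP-D3(BJ)/def2-SVP in the gas phase. Temperature 298.15 K; zero-point and thermal terms from a frequency calculation at B3LYP-D3(BJ)/def2-SVP.

From electronic energy to free energy, the first reaction's barrier in kcal/mol reads 54.1 (electronic energy), 55.6 (zero-point energy added), 54.3 (enthalpy), 67.2 (free energy, harmonic, 1 atm), 65.3 (free energy, low modes after Grimme, 1 M).

For the second reaction, in kcal/mol: 54.6 in electronic energy, 54.6 with zero-point energy, 53.8 as an enthalpy, 66.6 as a free energy (harmonic, 1 atm), 64.7 as a free energy (low modes after Grimme, 1 M).

At 298.15 K a move of the standard state from 1 atm to 1 M takes 1.9 kcal/mol (RT ln 24.46) off both free-energy barriers: two molecules become one saddle point in each reaction. Apart from the standard state, the last step moves the first reaction's barrier by about -0.1 and the second's by about 0.0 kcal/mol: the low modes' treatment after Grimme.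

The two barriers lie within 1.0 kcal/mol of each other at both ends of the series, in electronic energy and in free energy (low modes after Grimme, 1 M). Step by step, the first reaction's barrier less the second's changes by +1.5 with zero-point energy, by -0.5 on the way to enthalpy, by +0.1 on the way to free energy and by 0.0 kcal/mol in the last step: together +1.1 kcal/mol, from -0.5 kcal/mol in electronic energy to +0.6 kcal/mol in free energy (low modes after Grimme, 1 M); a plus raises the first reaction's barrier against the second's. Of the four steps zero-point energy moves the gap most; among pairs of this kind (a hydrogen at the changing bonds in one reaction alone; both from two molecules to one) chosen as this one is, computed alike, in which one step leads at all, it is that step in 57 of every 100. Zero-point energy shifts the second reaction's barrier by 0.0 and the first reaction's by +1.5 kcal/mol; the lower of the two steps is the second reaction's.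

O10-H10, which breaks in the second reaction, is the hydroxyl bond of the methanol as drawn.

As drawn, the first reaction starts with eight bonds to hydrogen, the second with eleven. Above 2,500 cm-1 the first reaction has eight modes in the two separate molecules and eight at the saddle point, the second eleven and ten; in both the first count equals the number of bonds to hydrogen atoms; O10-H10, the one bond to hydrogen that breaks in the second reaction, stands beside one such mode that is missing at its saddle point; the first reaction has no bond to hydrogen that breaks and keeps every such mode.

The first reaction's zero-point step has -0.2 from the modes above 2,500 cm-1 and +1.7 kcal/mol from all other modes together, the second's -5.4 and +5.4 kcal/mol: the part of the modes above 2,500 cm-1 is the lower in the second reaction. In the second reaction all other modes together give back about what the modes above 2,500 cm-1 take. As in 67 of 100 pairs of this kind, the reaction with a hydrogen among the atoms whose bonds form or break has the lower zero-point step; this share is counted over all pairs of the kind, and asks only which zero-point step is the lower.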